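Which bonds change in `CC(=O)[N-:1][N+:8](C)=[CH2:3].Clc1ccc([C:6]#[CH:5])cc1>>CC(=O)[N:1]1[N:8](C)[CH2:3][CH:5]=[C:6]1c1ccc(Cl)cc1`, and how does the barrier of this step stand among the steps of its class?

C3-C5 and N1-C6 have to be made, and no bond has to be broken outright. C3-N8 drops to a single bond, and the triple bond C5-C6 becomes a double bond. As drawn, from left to right, this step is a 1,3-dipolar cycloaddition of an azomethine imine to an alkyne.

The azomethine imine `[CH2:3]=[N+:8](C)[N-:1]C(C)=O` offers a chain of three atoms, N1, N8 and C3, and the two ends of this chain are the atoms that take up new partners. N1 is the end with the formal negative charge, and besides N8 it bears an acetyl group. N8, the centre of the chain, carries the formal positive charge and a methyl group. C3 is a methylene end with two hydrogens, double-bonded to N8. The alkyne `[CH:5]#[C:6]c1ccc(Cl)cc1` is terminal: C5 bears a hydrogen, and C6 bears a phenyl ring with a chlorine para to the alkyne. As drawn, C3 meets the hydrogen-bearing alkyne carbon, and N1 meets the aryl-bearing one. The product `CC(=O)[N:1]1[C:6](c2ccc(Cl)cc2)=[CH:5][CH2:3][N:8]1C` holds a new five-membered ring of N1, N8, C3, C5 and C6 and has no formal charges. In that ring N1 now bears C6 beside its acetyl group, C6 bears N1 and the aryl ring, C5 bears C3 and its hydrogen, and C3 is a methylene group between N8 and C5.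

The geometries come from B3LYP-D3(BJ)/def2-SVP; the barriers, electronic energies in the gas phase, count from the separated molecules. From B3LYP-D3(BJ)/def2-SVP to ωB97M-V/def2-TZVP this step's barrier goes from 3.5 kcal/mol to 9.6 kcal/mol: by +6.1 kcal/mol. Computed alike, 392 steps of its class show a median move of +5.2 kcal/mol; the middle eight tenths reach from +4.0 kcal/mol to +6.7 kcal/mol: this step lies inside that span. The class's median added to the barrier at B3LYP-D3(BJ)/def2-SVP estimates the barrier at ωB97M-V/def2-TZVP for a next step computed alike, 1.5 kcal/mol being the allowance: in eight of ten cases or more a counted step stayed within the allowance. If nothing is added, this step's barrier at B3LYP-D3(BJ)/def2-SVP is 6.1 kcal/mol off the one at ωB97M-V/def2-TZVP; after the median is added the sum, 8.7 kcal/mol, stands 0.9 kcal/mol away, within the allowance. This step belongs to the 392 steps counted.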